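Which groups sit on or next to the reacting atoms of `CCC[C:4]#[N+:3][CH-:5][C:2](C)=[O:7]>>CCC[c:4]1[n:3][cH:5][c:2](C)[o:7]1`?

The step drawn here, read from left to right, is a ring closure of a C-acyl nitrile ylide to an oxazole.

In the reactant, C4 carries a propyl group and is joined to N3 by a triple bond. N3 bears the formal positive charge. C5, its other neighbour, bears one hydrogen and the formal negative charge. C5 is bonded to C2, the carbonyl carbon, which also carries a methyl group, and O7 is the carbonyl oxygen.

Which bonds change? C4-O7 forms between the propyl-bearing carbon and the carbonyl oxygen. C2-O7 drops to a single bond, and C5-C2 rises to a double bond. C4-N3, triple in the reactant, is double in a Kekulé drawing of the product.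

What is new in the product? `CCC[c:4]1[n:3][cH:5][c:2](C)[o:7]1` holds a five-membered ring with one oxygen and one nitrogen. C4-O7 closes it, and C4 now bears the propyl group, N3 and O7. The formal charges are gone.

In this class one molecule passes through the saddle point; its barriers here are measured from the reactant at its lowest located minimum, at B3LYP-D3(BJ)/def2-SVP, on that level's own geometries and harmonic frequencies, the gas ideal at 1 atm, 298.15 K.

A Gibbs free energy of activation adds to the electronic barrier the changes in zero-point energy, thermal enthalpy and, times minus the temperature, entropy.

This step's barrier is 2.8 kcal/mol in electronic energy and 3.8 kcal/mol in free energy: a correction of +1.0 kcal/mol.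

A lone molecule gives up neither its translation nor much of its rotation on the way up, so the entropy term stays small: +1.7 kcal/mol.

With 54 of the class's steps counted the median correction is +0.9 kcal/mol; four in five range from 0.0 kcal/mol to +1.6 kcal/mol; the step told here lies inside that range.

The rule to carry over: electronic barrier plus 0.9 kcal/mol gives the barrier in free energy, within 0.9 kcal/mol for at least four in five counted steps.

For this step the sum is 3.7 kcal/mol, the computed barrier 3.8 kcal/mol: a gap of 0.1 kcal/mol, inside the margin.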